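`FC(F)(F)[C@H:7]([CH:6]=[CH2:5])[O:9][C:3](C(F)(F)F)=[NH:2]`

Notes to self, straight off the drawing. Two trifluoromethyl groups flank the oxygen link: one sits on C7, the carbon bonded to O9, and one sits on C3, the imidate carbon. Next to C7 stands a vinyl group made of C6 and C5, with C5 a methylene end that carries nothing but its two hydrogens. C7 also bears one hydrogen and is a stereocentre as drawn. C3 has N2 as its third partner, and N2 carries one hydrogen. The step as drawn: `FC(F)(F)[C@H:7]([CH:6]=[CH2:5])[O:9][C:3](C(F)(F)F)=[NH:2]>>FC(F)(F)/[CH:7]=[CH:6]\[CH2:5][NH:2][C:3](C(F)(F)F)=[O:9]`.

As drawn, from left to right, this step is a [3,3]-sigmatropic rearrangement of an allylic imidate to an amide (the Overman type).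

In the reactant the six reacting atoms lie in a chain: N2, C3, O9, C7, C6, C5. The two ends of that chain, N2 and C5, are unbonded, and each end sits in a double bond, N2-C3 on one side and C6-C5 on the other. N2-C5 forms, joining the two ends. O9-C7 breaks, and the oxygen leaves the carbon that holds the trifluoromethyl group. The other four bonds change order, and the drawings show each change: C3-O9 rises to a double bond, N2-C3 drops to a single bond, C7-C6 rises to a double bond, and C6-C5 drops to a single bond. At the saddle point the six reacting atoms form a ring, a chair. No hydrogen changes its carbon or nitrogen, and both trifluoromethyl groups stay where they are. New in the product, `[O:9]=[C:3]([NH:2][CH2:5]/[CH:6]=[CH:7]\C(F)(F)F)C(F)(F)F`, is the amide unit: C3 now bears a carbonyl oxygen, and N2 now bears C5. The stereocentre is gone, and C7 is now an alkene carbon, drawn as part of a Z alkene.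

Both barriers are electronic energies in the gas phase, counted from the reactant at its lowest located minimum, on geometries from B3LYP-D3(BJ)/def2-SVP. The barrier of this step: 37.9 kcal/mol at B3LYP/def2-SVP; 35.0 kcal/mol at B3LYP-D3(BJ)/def2-SVP; the move, -2.9 kcal/mol. The class's own record, 85 steps computed alike: a median move of -3.4 kcal/mol, eight of ten from -5.6 kcal/mol to -2.1 kcal/mol: this step lies inside that span. What to allow for on a next step of this class computed alike: 2.2 kcal/mol around the barrier at B3LYP/def2-SVP with the class's median added, as in eight of ten or more of these steps. For this step the sum is 34.5 kcal/mol and the barrier at B3LYP-D3(BJ)/def2-SVP 35.0 kcal/mol: 0.5 kcal/mol apart, within the allowance; without the median added the miss is 2.9 kcal/mol; this step is one of the 85 steps counted.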